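Look at the drawing: `CO[C@@]1(C)C[C@@H:3]2[CH:5]=[N:1][C@@:7]1(C)[N:2]=[N:4]2>>CO[C@@]1(C)C[CH:3]=[CH:5][N:1]=[C:7]1C.[N:4]#[N:2]`. C7 carries a methyl group and is bonded to the quaternary carbon that bears the methoxy group and a second methyl group. C3 carries one hydrogen and is bonded to a methylene group. Three bridges run between C3 and C7: the azo unit N2 and N4, the imine unit C5 and N1, and the saturated two-carbon bridge.

As drawn, from left to right, this step is a retro-Diels-Alder loss of dinitrogen from the bicyclic adduct of an azine and an alkene.

C7-N2 and N4-C3 break, and N2 and N4 leave as dinitrogen. C3-C5 rises to a double bond, C7-N1 rises to a double bond, and C5-N1 drops to a single bond.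

From these structures one would expect an exothermic step. A weak azo linkage and two carbon-nitrogen single bonds should give way to the triple bond of dinitrogen, and the conjugation of the new ring should add to the gain. The forecaster reasoned that the imine bridge would supply the pi system of the product and would stabilise the transition state. The methyl group on C7 and the methoxy-bearing carbon should help slightly with the developing trigonal centres. The forecaster expected a barrier below what a saturated azo bicycle would need.

How high is the climb to the point where the nitrogen leaves? Now for figures: what follows is electronic energy at ωB97M-V/def2-TZVP on geometries from B3LYP-D3(BJ)/def2-SVP in the gas phase wherever nothing else is named, with each barrier counted from the reactant at its lowest located minimum. The calculation finds a barrier of 9.5 kcal/mol in electronic energy above the reactant at its lowest located minimum at ωB97M-V/def2-TZVP//B3LYP-D3(BJ)/def2-SVP in the gas phase. On the height of the climb, the blind forecast of 31.0 kcal/mol for the barrier in electronic energy above the reactant at its lowest located minimum at ωB97M-V/def2-TZVP//B3LYP-D3(BJ)/def2-SVP in the gas phase was 21.5 kcal/mol too high.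

Anyone quoting that barrier has several figures to choose from, all for one saddle point. Keep the saddle point fixed and change only the kind of energy. Zero-point energy is the vibrational energy that a molecule keeps even at absolute zero. With that term included, the step has a barrier of 7.7 kcal/mol in electronic energy with zero-point energy above the reactant at its lowest located minimum at ωB97M-V/def2-TZVP//B3LYP-D3(BJ)/def2-SVP in the gas phase. Enthalpy comes next, with a barrier of 8.0 kcal/mol in enthalpy above the reactant at its lowest located minimum at ωB97M-V/def2-TZVP//B3LYP-D3(BJ)/def2-SVP in the gas phase. Harmonic free energy shows a barrier of 7.4 kcal/mol in free energy (harmonic, 1 atm) above the reactant at its lowest located minimum at ωB97M-V/def2-TZVP//B3LYP-D3(BJ)/def2-SVP in the gas phase. Handling the low modes after Grimme gives a barrier of 7.4 kcal/mol in free energy (low modes after Grimme, 1 atm) above the reactant at its lowest located minimum at ωB97M-V/def2-TZVP//B3LYP-D3(BJ)/def2-SVP in the gas phase. With the standard state changed too, the calculation puts it at a barrier of 7.4 kcal/mol in free energy (low modes after Grimme, 1 M) above the reactant at its lowest located minimum at ωB97M-V/def2-TZVP//B3LYP-D3(BJ)/def2-SVP in the gas phase.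

Where does the count start? The left side holds one molecule, and the minimum at the reactant end of the path is a starting point of its own, with a barrier of 9.5 kcal/mol in electronic energy above the minimum at the reactant end of the path at ωB97M-V/def2-TZVP//B3LYP-D3(BJ)/def2-SVP in the gas phase.

Now to where the step leads. The path has a -37.5 kcal/mol reaction energy in electronic energy between the minima at the two ends of the path at ωB97M-V/def2-TZVP//B3LYP-D3(BJ)/def2-SVP in the gas phase. The geometry level has a -35.8 kcal/mol reaction energy in electronic energy between the minima at the two ends of the path at B3LYP-D3(BJ)/def2-SVP in the gas phase. Separation gives a -35.6 kcal/mol reaction energy in electronic energy between the separate, relaxed molecules of the two sides at ωB97M-V/def2-TZVP//B3LYP-D3(BJ)/def2-SVP in the gas phase. The blind forecast of -50.0 kcal/mol for the reaction energy in electronic energy between the separate, relaxed molecules of the two sides at ωB97M-V/def2-TZVP//B3LYP-D3(BJ)/def2-SVP in the gas phase was 14.4 kcal/mol too low.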